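Bonds to break in `C[C:5]1=[C:6](C(=O)C(F)(F)F)[N:4](C)[C:3](=[O:2])[C:8]1=O>>C[C:5](/[C:6](C(=O)C(F)(F)F)=[N:4]/C)=[C:8]=O.[C-:3]#[O+:2]`: N4-C3 and C3-C8. No bond forms as drawn. N4-C6 rises to a double bond, C8-C5 rises to a double bond, C5-C6 drops to a single bond, and C3-O2 rises to a triple bond. The five-membered ring of `C[C:5]1=[C:6](C(=O)C(F)(F)F)[N:4](C)[C:3](=[O:2])[C:8]1=O` opens, and C3 leaves with O2 as `[C-]#[O+]`. The methyl group on N4, the methyl group on C5 and the trifluoroacetyl group on C6 all stay in `C/[N:4]=[C:6](\C(=O)C(F)(F)F)[C:5](C)=[C:8]=O`, where C8 keeps its oxygen. As drawn, from left to right, this step is a loss of carbon monoxide from a pyrrole-2,3-dione to an imidoylketene.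

The saddle point of this step and the minima on both sides were optimised at B3LYP-D3(BJ)/def2-SVP. Every other level in these notes is a single point on those geometries. Open questions for myself: how high does the saddle point stand above the reactant, what does each of the other levels do to that number, and how much energy separates the two sides of the step? Barriers are counted from the reactant at its lowest located minimum; unless something else is named they are given in electronic energy, in the gas phase, at B3LYP-D3(BJ)/def2-SVP.

Shifts come first, taking one functional after another and keeping the basis sets under one name next to each other. Going from B3LYP-D3(BJ)/def2-SVP to B3LYP/6-31G(d)//B3LYP-D3(BJ)/def2-SVP, in electronic energy in the gas phase, lowers the barrier, counted from the reactant at its lowest located minimum, by 2.4 kcal/mol (this shift includes the effect of dropping the dispersion correction). The next name comes with two basis sets. Going from B3LYP-D3(BJ)/def2-SVP to M06-2X/6-311+G(d,p)//B3LYP-D3(BJ)/def2-SVP, in electronic energy in the gas phase, lowers the barrier, counted from the reactant at its lowest located minimum, by 3.4 kcal/mol. For the other basis set under that name, going from B3LYP-D3(BJ)/def2-SVP to M06-2X/6-31G(d)//B3LYP-D3(BJ)/def2-SVP, in electronic energy in the gas phase, moves the barrier, counted from the reactant at its lowest located minimum, by 0.3 kcal/mol, which counts as about the same. Two levels remain, and they share a basis set. Going from B3LYP-D3(BJ)/def2-SVP to PBE0-D3(BJ)/def2-TZVP//B3LYP-D3(BJ)/def2-SVP, in electronic energy in the gas phase, raises the barrier, counted from the reactant at its lowest located minimum, by 2.0 kcal/mol. Last, going from B3LYP-D3(BJ)/def2-SVP to ωB97X-D/def2-TZVP//B3LYP-D3(BJ)/def2-SVP, in electronic energy in the gas phase, moves the barrier, counted from the reactant at its lowest located minimum, by 0.7 kcal/mol, which counts as about the same.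

Now the barriers themselves, in the same order, with the geometry's own level at the head. The barrier in electronic energy above the reactant at its lowest located minimum in the gas phase, always with the saddle point and the minima on both sides as optimised at B3LYP-D3(BJ)/def2-SVP, comes to 50.0 kcal/mol at B3LYP-D3(BJ)/def2-SVP, 47.6 kcal/mol at B3LYP/6-31G(d), 46.6 kcal/mol at M06-2X/6-311+G(d,p), 49.7 kcal/mol at M06-2X/6-31G(d), 52.0 kcal/mol at PBE0-D3(BJ)/def2-TZVP and 49.2 kcal/mol at ωB97X-D/def2-TZVP.

Now the two sides of the step: the reactant on the left, the imidoylketene and carbon monoxide on the right, in the same order again. The reference entry is a reaction energy in electronic energy between the separate, relaxed molecules of the two sides at B3LYP-D3(BJ)/def2-SVP in the gas phase that comes to 42.8 kcal/mol. Next comes a reaction energy in electronic energy between the separate, relaxed molecules of the two sides at B3LYP/6-31G(d)//B3LYP-D3(BJ)/def2-SVP in the gas phase that comes to 36.4 kcal/mol. The calculation then gives a reaction energy in electronic energy between the separate, relaxed molecules of the two sides at M06-2X/6-311+G(d,p)//B3LYP-D3(BJ)/def2-SVP in the gas phase that comes to 31.3 kcal/mol. Next to that comes a reaction energy in electronic energy between the separate, relaxed molecules of the two sides at M06-2X/6-31G(d)//B3LYP-D3(BJ)/def2-SVP in the gas phase that comes to 37.8 kcal/mol. The fifth entry is a reaction energy in electronic energy between the separate, relaxed molecules of the two sides at PBE0-D3(BJ)/def2-TZVP//B3LYP-D3(BJ)/def2-SVP in the gas phase that comes to 41.9 kcal/mol. These notes close on a reaction energy in electronic energy between the separate, relaxed molecules of the two sides at ωB97X-D/def2-TZVP//B3LYP-D3(BJ)/def2-SVP in the gas phase that comes to 33.7 kcal/mol.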